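Student: In `C[CH:4]([C:9]#N)/[C:5](O)=[N:8]/N>>C/[CH:4]=[C:5](/O)[N:8](N)[C:9]#N`, on the way to the transition state, is it the carbon that bears the methyl and cyano groups whose charge turns negative by the greatest amount?

Tutor: Look at the drawing. The reactant `C[CH:4]([C:9]#N)/[C:5](O)=[N:8]/N` has a cyano group on a carbon next to a carbon-nitrogen double bond, and the product `C/[CH:4]=[C:5](/O)[N:8](N)[C:9]#N` has that cyano group on nitrogen. N8-C9 forms and C4-C9 breaks, and the reacting atoms make a ring of four atoms at the transition state.

Atom by atom, the IAO charge, at B3LYP-D3(BJ)/def2-SVP, in e at the reactant end of the path, then at the transition state, then at the product end: C9 0.14, 0.12, 0.18; C4 -0.14, -0.28, -0.24; C5 0.36, 0.40, 0.28; N8 -0.31, -0.05, -0.10.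

C4 is the carbon you asked about, the one with the methyl group and a hydrogen, and the largest shift toward negative charge among the labelled atoms on the way to the transition state is C4's: 0.14 e. N8 is the nitrogen of the double bond, with the amino group next to it, and on the way to the transition state N8 has become more positive by 0.26 e: the largest such shift among the labelled atoms.

The Wiberg bond orders (IAO basis, at B3LYP-D3(BJ)/def2-SVP) of the bonds that change, again at the reactant end of the path, the transition state and the product end: N8-C9 0.01, 0.88, 1.17; C4-C9 1.03, 0.47, 0.01; C4-C5 0.96, 1.14, 1.75; C5-N8 1.75, 1.36, 0.97.

C9 is the carbon of the cyano group, the atom that the two bonds share, and at the transition state N8-C9, which forms, has gone through 74% of its change in bond order, the most among the bonds that form or break, and C4-C9, which breaks, through 55%, the least. Over the bonds that form or break (N8-C9 and C4-C9), and not over those that only change their order, the synchronicity at the transition state comes to 0.85; at 1 all of them would have gone through the same share of their change in bond order. The Wiberg orders of an atom's own changing bonds, summed at the reactant end of the path, then at the transition state, then at the product end: C4 (C4-C9 and C4-C5): 1.99, 1.61, 1.76, with its lowest value at the transition state; N8 (N8-C9 and C5-N8): 1.76, 2.24, 2.14, with its highest value at the transition state.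

For this passage of the cyano group from C4 to N8 the calculation gives a barrier of 71.1 kcal/mol in electronic energy above the minimum at the reactant end of the path at ωB97M-V/def2-TZVP//B3LYP-D3(BJ)/def2-SVP in the gas phase.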